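On the board we have `COC[S-:2].CC(C)[S:8][S:9]C>>COC[S:2][S:9]C.CC(C)[S-:8]`, and we begin with the two bonds at stake: S2-S9 forms and S9-S8 breaks. Let us read the drawing slowly. S2 carries the negative charge, and it sits on a methylene carbon that also bears a methoxy group. S8 and S9 are joined to each other; S9 carries a methyl group and S8 an isopropyl group. On the right of the arrow, S9 is bonded to S2 and the negative charge stands on S8. The step drawn here, read from left to right, is a thiol-disulfide exchange, in which a thiolate attacks one sulfur of a disulfide and the other sulfur leaves as a thiolate. This calculation treats one thiolate anion and one disulfide in a continuum model of the solvent, with no explicit solvent molecule and with no thiol or added base.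

Now we have one saddle point between these two ends, and we want to write its barrier on the board. Which number do we write? How high is the saddle point above the starting molecules? How far does that figure move as we go from one kind of energy to the next? What do other methods make of the very same structures? And where does the step end up? We need one agreed starting line for all of this. Unless the sentence names something else, read every energy as electronic energy at ωB97M-V/def2-TZVP on geometries from B3LYP-D3(BJ)/ma-def2-SVP (with p functions on hydrogen) in a conductor-like polarizable continuum model of water and every barrier as measured from the separated molecules; the geometries were optimised in that medium too. The calculation gives a barrier that comes to 11.4 kcal/mol above the separated molecules, in electronic energy at ωB97M-V/def2-TZVP//B3LYP-D3(BJ)/ma-def2-SVP (with p functions on hydrogen) in a conductor-like polarizable continuum model of water.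

Let us walk along the kinds of energy, starting from this bare electronic value. Zero-point energy is the vibrational energy that a molecule retains in its lowest vibrational state. Including it, we reach a barrier that comes to 11.5 kcal/mol above the separated molecules, in electronic energy with zero-point energy at ωB97M-V/def2-TZVP//B3LYP-D3(BJ)/ma-def2-SVP (with p functions on hydrogen) in a conductor-like polarizable continuum model of water. Enthalpy is the next stop, and there we write down a barrier that comes to 11.9 kcal/mol above the separated molecules, in enthalpy at ωB97M-V/def2-TZVP//B3LYP-D3(BJ)/ma-def2-SVP (with p functions on hydrogen) in a conductor-like polarizable continuum model of water. Free energy comes after that, and the harmonic treatment gives us a barrier that comes to 21.6 kcal/mol above the separated molecules, in free energy (harmonic, 1 atm) at ωB97M-V/def2-TZVP//B3LYP-D3(BJ)/ma-def2-SVP (with p functions on hydrogen) in a conductor-like polarizable continuum model of water. Now we change the treatment of the low modes and write down a barrier that comes to 23.6 kcal/mol above the separated molecules, in free energy (low modes after Grimme, 1 atm) at ωB97M-V/def2-TZVP//B3LYP-D3(BJ)/ma-def2-SVP (with p functions on hydrogen) in a conductor-like polarizable continuum model of water. The standard state is the last choice on this line. With the harmonic treatment it brings us to a barrier that comes to 19.7 kcal/mol above the separated molecules, in free energy (harmonic, 1 M) at ωB97M-V/def2-TZVP//B3LYP-D3(BJ)/ma-def2-SVP (with p functions on hydrogen) in a conductor-like polarizable continuum model of water. With the low modes treated as before, we arrive at a barrier that comes to 21.7 kcal/mol above the separated molecules, in free energy (low modes after Grimme, 1 M) at ωB97M-V/def2-TZVP//B3LYP-D3(BJ)/ma-def2-SVP (with p functions on hydrogen) in a conductor-like polarizable continuum model of water.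

Now we leave the free energies, go back to electronic energy, and keep the structures in place while the method changes. Keeping the structures of the saddle point and of the minima on both sides as B3LYP-D3(BJ)/ma-def2-SVP (with p functions on hydrogen) gave them, the barrier in electronic energy above the separated molecules in a conductor-like polarizable continuum model of water is 3.8 kcal/mol at B3LYP-D3(BJ)/ma-def2-SVP (with p functions on hydrogen), 5.6 kcal/mol at B3LYP-D3(BJ)/def2-TZVP, 6.7 kcal/mol at PBE0-D3(BJ)/def2-TZVP, 13.3 kcal/mol at ωB97X-D/def2-TZVP and 11.4 kcal/mol at ωB97M-V/def2-TZVP. One setting is still open, the medium, and we take it on these same geometries with the method of the optimisation. Going from the gas phase to a conductor-like polarizable continuum model of dichloromethane at B3LYP-D3(BJ)/ma-def2-SVP (with p functions on hydrogen), both on the geometries optimised in a conductor-like polarizable continuum model of water, in electronic energy, raises the barrier, counted from the separated molecules, by 16.4 kcal/mol. Next on the board, going from the gas phase to a conductor-like polarizable continuum model of acetonitrile at B3LYP-D3(BJ)/ma-def2-SVP (with p functions on hydrogen), both on the geometries optimised in a conductor-like polarizable continuum model of water, in electronic energy, raises the barrier, counted from the separated molecules, by 18.1 kcal/mol. And for the third medium, going from the gas phase to a conductor-like polarizable continuum model of water at B3LYP-D3(BJ)/ma-def2-SVP (with p functions on hydrogen), both on the geometries optimised in a conductor-like polarizable continuum model of water, in electronic energy, raises the barrier, counted from the separated molecules, by 18.4 kcal/mol.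

That leaves the far end of the path. The calculation finds a reaction energy of 4.1 kcal/mol between the minima at the two ends of the path, in electronic energy at ωB97M-V/def2-TZVP//B3LYP-D3(BJ)/ma-def2-SVP (with p functions on hydrogen) in a conductor-like polarizable continuum model of water. The path shows a reaction energy of 4.4 kcal/mol between the minima at the two ends of the path, in electronic energy at B3LYP-D3(BJ)/ma-def2-SVP (with p functions on hydrogen) in a conductor-like polarizable continuum model of water.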